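Notes on one ring shift. The forecaster could see the structures, the bonds that change, the level, the medium and what was asked. It could see nothing from the calculation: energies, lengths and bond orders were all hidden from it. This is the step it had in front of it: `C=[C:3](C)[C:7]1(O)[CH:9]=[C:2]1N>>C=[C:3](C)[CH:9]1[C:2](N)=[C:7]1O`.

Reading the drawing, then. The reactant holds a three-membered ring. Its atoms are C7, C9 and C2. C7 is saturated and bears the hydroxyl group and the isopropenyl group, joined through C3. C9 and C2 share the ring double bond, and C2 bears the amino group. In the product C3 sits on C9, which is now the saturated ring carbon. The hydroxyl group stays on C7 and the amino group stays on C2. The double bond of the isopropenyl group stands in both drawings. So one bond forms and one breaks: C3-C9 forms and C7-C3 breaks. Inside the ring, C7-C2 rises to a double bond and C2-C9 drops to a single bond.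

Three questions were open to the forecaster: how high the barrier is, how long the two changing bonds are at the top, and what the transition state looks like.

The forecaster pictured one migration across the ring edge, with C3 bridging C7 and C9. The forecaster reasoned that loosening C7-C3 should leave positive character on the ring, and that the hydroxyl and amino groups should stabilize it. It reasoned that the pi bond on C3 should help that carbon tolerate partial negative charge and the bridging geometry. It expected this polar character to put the barrier below that of an unsubstituted hydrocarbon shift, but it reasoned that partial cleavage of a carbon-carbon bond and the bridged arrangement would still cost energy. It judged that a group bridging two adjacent ring carbons should be close to symmetric, so it concluded that the transition state would be central. The forecaster expected C3-C9 and C7-C3 to differ at the transition state, with the forming bond the longer of the two.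

Now the calculation. What follows is electronic energy at B3LYP-D3(BJ)/def2-SVP in the gas phase wherever nothing else is named, with each barrier counted from the minimum at the reactant end of the path. The two ends of the path come up first. The step carries a 7.2 kcal/mol reaction energy in electronic energy between the minima at the two ends of the path at B3LYP-D3(BJ)/def2-SVP in the gas phase. Next, the climb. It comes to a barrier of 90.7 kcal/mol in electronic energy above the minimum at the reactant end of the path at B3LYP-D3(BJ)/def2-SVP in the gas phase. The blind forecast of 27.0 kcal/mol for the barrier in electronic energy above the minimum at the reactant end of the path at B3LYP-D3(BJ)/def2-SVP in the gas phase came out 63.7 kcal/mol too low.

On to the top of that climb. The saddle point has a single imaginary frequency of 1043i cm-1, and the path runs in one stage.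

Then the two bonds that carry the shift, one at a time. For the new bond the optimised structures give a C3-C9 distance of 1.51 Å at the product end of the path and a C3-C9 distance of 2.25 Å at the transition state. The forecast of 2.15 Å for C3-C9 came out 0.10 Å too short, which counts as a hit. For the bond that goes, the computed geometries have a C7-C3 distance of 1.51 Å at the reactant end of the path and a C7-C3 distance of 2.24 Å at the transition state. The forecast of 2.05 Å for C7-C3 came out 0.19 Å too short. Side by side, C3-C9 at the transition state, 2.25 Å, and C7-C3, 2.24 Å, are about the same.

Lengths are one measure and bond orders are a second, so I note those too. The bond orders are of Wiberg's kind, in the IAO basis and the charges are IAO charges. The two bonds of the shift show a bond order of 0.21 for C3-C9 at the transition state and a bond order of 0.20 for C7-C3. The two ring bonds show a bond order of 1.09 for C7-C2 and a bond order of 1.19 for C2-C9.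

Charges next, atom by atom. The migrating carbon has 0.00 e on C3 at the reactant end of the path and then -0.20 e on C3 at the transition state. The carbon it leaves has 0.20 e on C7 at the reactant end of the path and then 0.31 e on C7 at the transition state. The carbon it reaches has -0.26 e on C9 at the reactant end of the path and then -0.04 e on C9 at the transition state.

What moves in the motion across the saddle? C3-C9 makes up 42% of the stretching of the two forming and breaking bonds in the imaginary mode, and C7-C3 makes up 58% of the stretching of the two forming and breaking bonds in the imaginary mode.

How far has each bond come? C3-C9 has made 19% of its change in bond order at the transition state, while C7-C3 has made 81% of its change in bond order. At the transition state, C3-C9 is less advanced than C7-C3, and along the path C3-C9 lags behind C7-C3. The two forming and breaking bonds have made 50% of their change in bond order on average at the transition state.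

That leaves the look of the structure at the top as a whole. The blind forecast that the transition state would be central holds: this is a central transition state.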